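Reading `C[C:8](=[CH2:9])[N-:4][N+:3]#[C:1]c1ccccn1>>C[C:8]1=[N:4][N:3]=[C:1](c2ccccn2)[CH2:9]1` for the bonds to be made and broken, C1-C9 is the one new bond, and no pair of atoms bonded on the left comes apart on the right. As drawn, from left to right, this step is a 1,5-electrocyclisation of an N-vinyl nitrile imine. The left side, `[CH2:9]=[C:8](C)[N-:4][N+:3]#[C:1]c1ccccn1`, is an open-chain molecule with two formal charges on neighbouring nitrogens: N3 carries the plus and N4 carries the minus. C1 and N3 are joined by a triple bond, and C8 and C9 by a double bond. C1 and C9 stand at the two ends of a chain of five atoms, with N3, N4 and C8 between them. The right side, `C[C:8]1=[N:4][N:3]=[C:1](c2ccccn2)[CH2:9]1`, is a neutral five-membered ring with its two nitrogens side by side and a pyridine ring attached to it. With C1-C9 in place, C1-N3 is a double bond on the right, N4-C8 rises to a double bond, and C8-C9 drops to a single bond. The formal charges on N3 and N4 are gone on the right. At the reacting carbons, C1 carries the pyridine ring, joined through the ring carbon next to the ring nitrogen, and C9 is a plain methylene end with two hydrogens. C8, its neighbour in the chain, carries a methyl group. Both reaction energies are taken between the reactant and the product, each at its lowest located minimum, the reactant side's energy being taken off the product side's; the geometries, the harmonic frequencies and the energies all come from one level, B3LYP-D3(BJ)/def2-SVP in the gas phase; throughout this class one molecule becomes another. This step's reaction energy is -43.5 kcal/mol in electronic energy and -42.0 kcal/mol with zero-point energy: a correction of +1.5 kcal/mol. With the count of molecules unchanged no vibration is won from free motion or lost to it; each vibration holds zero-point energy even at absolute zero, and the correction comes from how stiff the vibrations are on either side. For the 14,077 computed steps of whatever class in which one molecule becomes another, the largest with 26 non-hydrogen atoms, the corrections have their median at 0.0 kcal/mol; -0.9 kcal/mol to +1.8 kcal/mol holds four in five; a step of an unknown class can go by its electronic reaction energy alone, give or take 1.8 kcal/mol. Set apart as this class, 133 counted steps show a median correction of +1.5 kcal/mol, with +1.2 kcal/mol to +1.7 kcal/mol for four in five; this step lies inside that range. To estimate the reaction energy with zero-point energy of a further step of this class, add 1.5 kcal/mol to its electronic reaction energy and allow 0.3 kcal/mol (how far that range reaches from its median); such a margin covers the correction alone and says nothing of how accurate either reaction energy is. Here the rule by the count of molecules leaves -43.5 kcal/mol as it stands, and the calculation gives -42.0 kcal/mol: a gap of 1.5 kcal/mol, inside that rule's margin of 1.8 kcal/mol. The class's rule on this step: -43.5 kcal/mol plus 1.5 kcal/mol gives -42.0 kcal/mol, which is the computed value to the tenth; here the class's rule comes nearer. B3LYP-D3(BJ)/def2-SVP puts this step's electronic reaction energy too high: on the same geometries ωB97M-V/def2-TZVP gives -55.0 kcal/mol.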